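`FC(c1cc[c:4]([NH:2][C:7]([C@H:3]2c3ccccc3CC[NH:6]2)=[O:1])cc1)(F)F`

Three rings to sort out first: a benzene ring fused along one edge to a six-membered ring holding C3 and N6, and a second benzene ring standing apart, tied to the rest through an amide. `FC(c1cc[c:4]([NH:2][C:7]([C@H:3]2c3ccccc3CC[NH:6]2)=[O:1])cc1)(F)F` Reading outward from the fused pair, C3 carries the carbonyl carbon C7, with O1 on it. From C7 the chain passes to N2, which holds H2 and the ring carbon C4, and the ring carbon opposite C4 bears a trifluoromethyl group.

The step is a rotation about the bond from carbon to nitrogen of an N-aryl amide. So the axis to watch is C7-N2: the carbonyl end has O1 and C3 on it, the nitrogen end has H2 and C4. N6, with its own hydrogen, sits on C3, one bond away from the carbonyl carbon. Both geometries and energies rest on the neural network potential OrbMol v2.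

The drawing leaves several things open, so here are my questions. Which of H2 and C4 faces O1 at each end of the motion, and where do they go in between? Does C7-N2 keep its length on the way up? Does N2 keep its shape, or does it fold? Does the aryl group stay put while the axis turns, and what does the fused ring system do on the other side of C7? And how tall is the climb?

Start with the sides. C4 and H2 trade places: C4 is on the side of O1 at the outset, H2 at the finish. At the top the torsion angle O1-C7-N2-H2 comes to 71°; it is about 175° at the outset and about 5° at the finish. The torsion O1-C7-N2-C4 is about 0° at the outset, -63° at the top and about -160° at the finish. At the top C4 and H2 straddle the carbonyl plane and lean toward O1.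

Now the axis and the atom on its nitrogen end. C7-N2 comes to 1.44 Å at the top, against 1.36 Å at the outset and 1.37 Å at the finish. At the outset the total of the bond angles around N2 is 360°, at the top about 345°, at the finish 359°.

Next, the neighbours on both ends. The group joined through N2-C4 turns as well. C7-C3 turns as well on the way. The torsion angle O1-C7-C3-N6 reads 16° at the top, against about -20° at the outset and about 70° at the finish. C7-C3 is 1.55 Å at the outset, 1.52 Å at the top and 1.53 Å at the finish.

The potential mimics ωB97M-V with def2-TZVPD. That leaves the energies, the last open question on my list. The scale is gas-phase electronic energy, from the first minimum, save where noted. The motion takes a climb of 15.9 kcal/mol in electronic energy to the saddle point, and the thermal count gives 15.1 kcal/mol as the free energy of activation at 298 K (low modes treated after Grimme). The path began from one initial conformer. The end lies 3.1 kcal/mol above the start in electronic energy. In free energy at 298 K, the end minus the start is 3.1 kcal/mol. Add 12.8 kcal/mol in electronic energy for the reverse step to the tally. One limit goes in my margin for this walk through the axis. Just one of the two ways over the top was followed.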